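The bonds that have to be made and broken are read off the labelled reaction: `COC[C@H:8](C)[CH2:5][O:4][C:2](SC)=[S:1]>>COC[C:8](C)=[CH2:5].CS[C:2](=[O:4])[SH:1]`. The step drawn here, read from left to right, is a Chugaev elimination. One bond is made, H8-S1, and two are broken, H8-C8 and C5-O4. The reactant `COC[C@H:8](C)[CH2:5][O:4][C:2](=[S:1])SC` is a single open-chain molecule with two functional regions. One is the thiocarbonyl carbon C2, which carries three groups: the doubly bonded sulfur S1, a methylsulfanyl group and the oxygen O4. The other is the branched carbon chain attached through O4. O4 joins C2 to the methylene carbon C5, and C5 is bonded to the tertiary carbon C8. C8 is the stereocentre of the reactant and bears H8, a methyl group, a methoxymethyl group and C5. H8 is the one hydrogen on C8. The methoxy oxygen is separated from C8 by one carbon, and its bonds stay as drawn on both sides of the reaction. The sulfur of the methylsulfanyl group likewise keeps its two bonds, to C2 and to its methyl group. At the saddle point the reacting atoms H8, S1, C2, O4, C5 and C8 form a ring of six atoms. Two molecules result. In the alkene `[CH2:5]=[C:8](C)COC`, C8-C5 rises to a double bond, so C5 is a terminal methylene and C8 bears the methyl and methoxymethyl groups and is no longer a stereocentre. In `CS[C:2](=[O:4])[SH:1]`, O4-C2 rises to a double bond, C2-S1 drops to a single bond, and S1 bears the former H8. B3LYP-D3(BJ)/def2-SVP, gas phase, for energies, geometries and harmonic frequencies alike; in this class one molecule passes through the saddle point, and both barriers count from the reactant at its lowest located minimum. Zero-point energy is what a molecule's vibrations keep at absolute zero; a barrier takes in its change from starting point to saddle point. 39.8 kcal/mol in electronic energy, 35.5 kcal/mol with zero-point energy: a correction of -4.3 kcal/mol. 109 reactions of the class are counted: their median correction is -4.5 kcal/mol, and four of five run from -5.2 kcal/mol to -3.6 kcal/mol. Among these reactions a correction of -4.5 kcal/mol brought the electronic barrier to the one with zero-point energy, within a margin of 0.9 kcal/mol, in at least four cases in five. Here: 35.3 kcal/mol with the median correction, 35.5 kcal/mol by the calculation: 0.2 kcal/mol apart, inside the margin.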